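`C1CC1[C:7]#[N+:4][O-:1].COB(OC)[C:9]#[CH:8]>>COB(OC)[c:9]1[o:1][n:4][c:7](C2CC2)[cH:8]1`

`C1CC1[C:7]#[N+:4][O-:1].COC[C:9]#[CH:8]>>COC[c:9]1[o:1][n:4][c:7](C2CC2)[cH:8]1`

The two reactions shown share their class: either one, taken from left to right as drawn, is a 1,3-dipolar cycloaddition of a nitrile oxide to an alkyne.

The dimethoxyboryl member and the methoxymethyl member differ in the one group on C9: a boron atom carrying two methoxy groups stands there in the dimethoxyboryl member, a methylene carbon carrying one methoxy group in the methoxymethyl member. On the left-hand side of each reaction stand two separate molecules: cyclopropyl nitrile oxide, with the chain C7, N4, O1, and a terminal alkyne, with C8 carrying hydrogen and C9 carrying the varied group. N4 bears a positive formal charge and O1 a negative one. On the right-hand side of each reaction stands one molecule, an isoxazole, whose ring of five atoms runs O1, N4, C7, C8, C9. In both members that ring has two bonds that the left-hand side lacks, C7-C8 and O1-C9, and both formal charges are gone. The triple bonds C7-N4 and C8-C9 are gone as well, each pair now joined by a ring double bond. The changed group sits directly on C9, an atom whose bonds change, on both sides: on the alkyne carbon at the left, and on the ring carbon bonded to O1 at the right, where C8 is its other ring neighbour.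

What is compared throughout is the electronic reaction energy at B3LYP-D3(BJ)/def2-SVP; both reaction energies are defined alike: the difference between the separate, relaxed molecules of the two sides, with the left-hand side subtracted; two reaction energies within 1.0 kcal/mol of each other are too close to call; otherwise the more negative one is named as the lower; the structures of reactants and products were optimised once, in the gas phase, and both media use them. In the gas phase the reaction energy of the dimethoxyboryl member is -79.2 kcal/mol and that of the methoxymethyl member -83.5 kcal/mol; the methoxymethyl member's reaction energy is the lower of the two, by 4.3 kcal/mol. In a conductor-like polarizable continuum model of toluene the dimethoxyboryl member shows a reaction energy of -77.0 kcal/mol, the methoxymethyl member one of -81.9 kcal/mol, so that the methoxymethyl member lies 4.9 kcal/mol lower. The methoxymethyl member's reaction energy less the dimethoxyboryl member's equals the energy of an exchange on paper, in which the methoxymethyl member's reaction runs forwards and the dimethoxyboryl member's backwards. The dimethoxyboryl member's reaction energy shifts by +2.2 kcal/mol between the gas phase and the conductor-like model of toluene; the methoxymethyl member's shifts by +1.6 kcal/mol; that takes the difference from -4.3 kcal/mol to -4.9 kcal/mol: a change of 0.6 kcal/mol. Within the class (101 counted pairs from 82 reactions), by size, reaction energies shift by 1.2 kcal/mol in the median and differences change by 0.2 kcal/mol; eight in ten differences change by no more than 0.5 kcal/mol; of 61 pairs with a lower member in the gas phase, that member is still the lower in the conductor-like model of toluene in 58, the other one in none, and the call is too close in 3; that count includes this pair. Given a further pair from this class, take the difference in the conductor-like model of toluene to be its value in the gas phase: within 0.5 kcal/mol of that value eight times out of ten; the ranking is kept in 58 of 61 ranked pairs; single reaction energies are shifted at least twice as much, 1.2 kcal/mol against 0.2 kcal/mol in the median; what is measured is the change of medium, not the error of the continuum model. This pair: a change of 0.6 kcal/mol in the difference, outside the 0.5 kcal/mol that covers eight pairs in ten; in the gas phase as in the conductor-like model of toluene, the lower reaction energy belongs to the methoxymethyl member.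

How often such an estimate holds was counted on some computed cases of the class; for further cases it may hold less often.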